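In `Fc1cccc([C:2]([CH:10]=[C:4]=[O:9])=[O:7])c1.CO[C:6]#[CH:3]>>CO[c:6]1[o:7][c:2](-c2cccc(F)c2)[cH:10][c:4](=[O:9])[cH:3]1` the bonds to be made are O7-C6 and C4-C3; the bonds to be reduced in order, with their atoms still joined, are O7-C2, C10-C4 and C6-C3.

As drawn, from left to right, this step is a [4+2] cycloaddition of an alpha-oxoketene with an alkyne to a 4H-pyran-4-one.

What does each molecule bring? The alpha-oxoketene `Fc1cccc([C:2]([CH:10]=[C:4]=[O:9])=[O:7])c1` holds the four-atom chain O7, C2, C10, C4: O7 is double-bonded to C2, C2 is single-bonded to C10, and C10 is double-bonded to C4, which also carries a double bond to O9. C10 bears one hydrogen. C2 bears a phenyl ring with a fluorine meta to the point of attachment. The alkyne `CO[C:6]#[CH:3]` has a triple bond between C6 and C3. C6 bears a methoxy group, and C3 bears one hydrogen.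

Which end meets which? The carbonyl oxygen O7 meets C6, the alkyne carbon with the methoxy group. The middle carbon of the ketene, C4, meets C3, the alkyne carbon with the hydrogen.

What happens to the bonds between these ends? O7-C2 drops to a single bond. C2-C10 rises to a double bond. C10-C4 drops to a single bond. C6-C3 drops to a double bond. No bond breaks outright.

What is new in the product? In `CO[c:6]1[cH:3][c:4](=[O:9])[cH:10][c:2](-c2cccc(F)c2)[o:7]1` a six-membered ring holds O7, C2, C10, C4, C3 and C6, with O7 as its one ring oxygen. C6 now bears the methoxy group next to O7, and C4 bears the carbonyl oxygen O9 between C10 and C3.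

Geometries from B3LYP-D3(BJ)/def2-SVP; on them electronic energies in the gas phase, barriers from the separated molecules.

Between B3LYP-D3(BJ)/def2-SVP and B3LYP-D3(BJ)/def2-TZVP this step's barrier moves by +2.9 kcal/mol: from 2.8 kcal/mol to 5.7 kcal/mol.

For that change the class's median is +3.4 kcal/mol over 127 steps computed alike; eight of ten lie between +2.9 kcal/mol and +4.1 kcal/mol; this step lies at the lower edge of that span.

In eight of ten or more of these steps the class's median, added to the barrier at B3LYP-D3(BJ)/def2-SVP, gave the barrier at B3LYP-D3(BJ)/def2-TZVP to within 0.7 kcal/mol: on a next step of the class computed alike allow for that much.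

On this step itself 2.8 kcal/mol with the median added gives 6.2 kcal/mol, 0.5 kcal/mol from the 5.7 kcal/mol at B3LYP-D3(BJ)/def2-TZVP: within that allowance; taken as it is, the barrier at B3LYP-D3(BJ)/def2-SVP misses that at B3LYP-D3(BJ)/def2-TZVP by 2.9 kcal/mol; this step is one of the 127 steps counted.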